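Which groups sit at the reacting atoms of `[CH2:4]=[C:9](CC(C)C)[CH2:1][Se@:6](C)=[O:8]`? Selenium Se6 carries a methyl group and the doubly bonded oxygen O8, and it is joined to the methylene carbon C1. C1 is bonded to C9, which bears an isobutyl group and a double bond to the methylene end C4. The whole step is drawn as `CC(C)C[C:9](=[CH2:4])[CH2:1][Se@:6](C)=[O:8]>>CC(C)C[C:9]([CH2:4][O:8][Se:6]C)=[CH2:1]`.

As drawn, from left to right, this step is a [2,3]-sigmatropic rearrangement of an allylic sulfoxide or selenoxide (the Mislow-Evans type).

Which bonds change between the labelled atoms? C4-O8 forms and C1-Se6 breaks. In the same step, C9-C1 rises to a double bond, while C4-C9 drops to a single bond. Se6-O8 also drops to a single bond.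

What does each reacting atom hold in the product? The product `[CH2:1]=[C:9]([CH2:4][O:8][Se:6]C)CC(C)C` is an isomer of the reactant, an open chain in which O8 links C4 to Se6. C4 is now a saturated methylene carbon bonded to oxygen and to C9. C1 is now the methylene end of the double bond at C9. Se6 has two neighbours: O8 and the methyl carbon.

Nothing was optimised in a solvent model: the gas-phase geometries are kept, and the energy in such a model is computed on them as they are; the barriers told here are electronic energies, all at B3LYP-D3(BJ)/def2-SVP; a barrier is counted from the reactant at its lowest located minimum.

This step's barrier is 11.4 kcal/mol in the gas phase and 13.3 kcal/mol in a conductor-like polarizable continuum model of toluene: a change of +1.9 kcal/mol.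

In the class as counted, 157 steps, the shifts centre on a median of +1.5 kcal/mol, with eight of ten inside +1.0 kcal/mol to +1.8 kcal/mol; this step, itself counted, lies above that span.

With a further step of the class in view, add 1.5 kcal/mol to the value in the gas phase, and the result estimates that step's barrier in the conductor-like model of toluene, plus or minus 0.5 kcal/mol (so far does the span reach from its median); that margin is on the change of medium alone.

For the step at hand, 11.4 kcal/mol plus 1.5 kcal/mol gives 12.9 kcal/mol; the barrier computed in the conductor-like model of toluene is 13.3 kcal/mol, so that 0.4 kcal/mol lies between the two, inside the margin; with nothing added the gap would be 1.9 kcal/mol; the margin goes by the span's longer side, so a step past the end that lies nearer the median may still be inside it.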